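`Cl[C:1]#[N+:9][N-:2]c1ccccc1.c1coc([CH:6]=[O:4])n1`

Five atoms make up the ring in which the bonds change: C1, N9, N2, C6 and O4. Here is the reaction as drawn: `Cl[C:1]#[N+:9][N-:2]c1ccccc1.c1coc([CH:6]=[O:4])n1>>Cl[C:1]1=[N:9][N:2](c2ccccc2)[C@H:6](c2ncco2)[O:4]1`. The step drawn here, read from left to right, is a 1,3-dipolar cycloaddition of a nitrile imine to a carbonyl group.

On the left stands a chain of three atoms. C1 carries the chlorine and is bonded to N9, N9 is bonded to N2, and N2 carries the phenyl ring. N9 bears the formal plus charge and N2 the formal minus charge. The partner is an aldehyde. C6 is its carbonyl carbon: it holds one hydrogen, it is double-bonded to O4, and it is attached to the oxazole ring at the carbon between that ring's oxygen and nitrogen.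

Across the arrow, both ends of the chain find a new neighbour. Two bonds form, C1-O4 and N2-C6. The drawing has C1-N9 as a triple bond on the left and a double bond on the right, and O4-C6 as a double bond on the left and a single bond on the right. The formal charges on N9 and N2 are gone on the right. The new ring holds the same five atoms, with the chlorine still on C1, the phenyl ring still on N2, and the oxazole ring and one hydrogen still on C6.

A chemist planning this step wants to know where the top of the path lies and how high it is. For the numbers that come next, the level is B3LYP-D3(BJ)/def2-SVP in the gas phase and the energies are given in electronic energy, unless something else is named; a barrier is counted from the complex of the two partners. Bond orders are Wiberg bond orders in the IAO basis. The path runs in one stage.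

Now watch C1-O4 and N2-C6 on the climb: 26% into the stretch of the path in which the bonds change, the electronic energy at B3LYP-D3(BJ)/def2-SVP in the gas phase stands at 5.3 kcal/mol above the complex of the two partners; C1-O4 is 2.25 Å long (bond order 0.12), N2-C6 is 2.47 Å long (0.13).

Where does the transition state lie? The transition state comes at 41% of the stretch of the path in which the bonds change.

How high is it? The calculation gives a barrier in electronic energy above the complex of the two partners at B3LYP-D3(BJ)/def2-SVP in the gas phase that comes to 6.3 kcal/mol, beside a barrier in electronic energy above the complex of the two partners at ωB97M-V/def2-TZVP//B3LYP-D3(BJ)/def2-SVP in the gas phase that comes to 7.7 kcal/mol.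

How far have the two new bonds come at that point? The two forming bonds have made 23% of their change in bond order at the transition state, on average: by that measure (under 40% early, over 60% late) it is early; where it lies on the way, in per cent of the stretch, is another measure.

Back to C1-O4 and N2-C6 once again: 99% into the stretch of the path in which the bonds change, the electronic energy at B3LYP-D3(BJ)/def2-SVP in the gas phase stands at 33.4 kcal/mol below the complex of the two partners; C1-O4 is 1.38 Å long (bond order 1.01), N2-C6 is 1.59 Å long (0.87). At 99% of that stretch the path is not yet at its end: the energy there lies 11.1 kcal/mol above the minimum at the product end of the path. The step as a whole has a reaction energy of -44.5 kcal/mol in electronic energy between the minima at the two ends of the path at B3LYP-D3(BJ)/def2-SVP in the gas phase. For steps of this kind the more reliable ωB97M-V/def2-TZVP puts the reaction energy about 8 kcal/mol lower than B3LYP-D3(BJ)/def2-SVP does, which would make it about -52 kcal/mol for this step.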